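The bonds to be made and broken in `[CH2:6]=[CH2:4].[H]/N=[C:9]1/NC(=O)[CH:2]1[OH:5]>>[H]/N=[C:9](/NC(=O)[CH:2]=[O:5])[CH2:4][CH3:6]` are these: C6-H5 and C4-C9 form, O5-H5 and C9-C2 break. Steps of two public data sets, computed anew, with the same pattern of forming, breaking and order-changing bonds between the same elements make up its class.

One molecule is ethylene: C4 and C6 are two methylene carbons joined by a double bond, and each bears two hydrogens and nothing else. The other molecule is a neutral four-membered ring, and each of its four ring atoms carries something. C9 is bonded in the ring to C2 and to a ring nitrogen that bears one hydrogen, and outside the ring it holds an imine nitrogen by a double bond, with one hydrogen on that nitrogen. The ring nitrogen is joined to a carbonyl carbon, so that part of the ring is an amide, and the same carbonyl carbon is bonded to C2. C2 bears one hydrogen and the hydroxyl oxygen O5, and O5 bears H5.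

O5-H5 is the bond of the hydroxyl group, and C9-C2 is the ring bond between the imine carbon and the carbon that holds the hydroxyl group. H5 ends on C6 and C9 on C4, so each end of the ethylene unit takes one new partner, and C4-C6 drops to a single bond. C2-O5 rises to a double bond. At the saddle point the reacting atoms form a ring of six atoms.

The product is an open chain with no ring left. New in it are an ethyl group on C9, with C4 as its methylene carbon and C6 as its methyl carbon, and an aldehyde group at C2, which now bears O5 as its carbonyl oxygen. C9 keeps the imine group and the nitrogen, now an amide nitrogen within the chain.

On geometries from B3LYP-D3(BJ)/def2-SVP throughout: electronic energies in the gas phase, with barriers from the separated molecules. The barrier of this step: 58.8 kcal/mol at M06-2X/def2-TZVP; 59.8 kcal/mol at ωB97M-V/def2-TZVP; the move, +1.0 kcal/mol. The class's own record, 68 steps computed alike: a median move of -0.3 kcal/mol, eight of ten from -1.1 kcal/mol to +1.4 kcal/mol: this step lies inside that span. Between M06-2X/def2-TZVP and ωB97M-V/def2-TZVP the class's median move is small, -0.3 kcal/mol: on a next step of this class computed alike it is the allowance that counts: 1.7 kcal/mol around the barrier at M06-2X/def2-TZVP with the median added, as in eight of ten or more of these steps. On this step itself 58.8 kcal/mol with the median added gives 58.5 kcal/mol, 1.3 kcal/mol from the 59.8 kcal/mol at ωB97M-V/def2-TZVP: within that allowance; without the median added the miss is 1.0 kcal/mol; this step is itself among the 68 steps counted.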